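Where does a methyl group stand when it has let go of one atom and has yet to settle on the next? That is the question this step puts to us, so let us read it off the board.

We start from `C/[N:3]=[C:1](C)\[N:4]=[C:6](\N)[CH3:5]` and end at `C[N:3](/[C:1](C)=[N:4]\[C-:6]=[NH2+])[CH3:5]`. The methyl carbon C5 sits on C6, the carbon that also carries the amino group and is joined to N4. On the other side of N4 comes C1, and C1 is joined to N3, which bears a methyl group of its own. For the step to happen, C5-C6 breaks and C5-N3 forms. In the product as drawn, N3 carries two methyl groups, while C6 is left with a formal negative charge next to a positively charged nitrogen. The chain from N3 through C1 and N4 to C6 stays bonded throughout; only the methyl group changes its place.

How far apart are the atoms at the two ends? The optimised structures have a C5-C6 distance of 1.51 Å at the reactant end of the path and a C5-N3 distance of 1.45 Å at the product end of the path. What are these two contacts at the top of the path? There we find 2.09 Å for C5-N3 and 2.34 Å for C5-C6 at the transition state.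

Lengths alone do not tell us how much bonding is left, so we turn to bond orders; charges are IAO charges and bond orders are Wiberg bond orders in the IAO basis. For the old bond, C5-C6 has made 61% of its change in bond order at the transition state. For the new one, C5-N3 has made 48% of its change in bond order. And where between the two ends does that put us? By this count, on average the two forming and breaking bonds stand at 55% of their change in bond order, and the saddle point is central.

What does the chain between N3 and C6 do meanwhile? At the same point the calculation shows a C1-N3 bond order of 1.35 at the transition state and a C1-N4 bond order of 1.40.

Does the motion over the top involve both contacts of C5? The saddle point has a single imaginary frequency of 609i cm-1, and within that mode C5-N3 makes up 75% of the stretching of the two forming and breaking bonds in the imaginary mode. As for the course of the whole path, the path has a single stage.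

Now for the price. A word on conventions: the level is B3LYP-D3(BJ)/def2-SVP in the gas phase and the energies are given in electronic energy, unless something else is named; a barrier is counted from the minimum at the reactant end of the path. The climb for moving the methyl group comes out as a barrier of 96.3 kcal/mol in electronic energy above the minimum at the reactant end of the path at B3LYP-D3(BJ)/def2-SVP in the gas phase. And where does the step end? The computed path closes with a reaction energy of 35.9 kcal/mol in electronic energy between the minima at the two ends of the path at B3LYP-D3(BJ)/def2-SVP in the gas phase.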